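Let us work through this case together. Imagine you are the forecaster: you see the structures and the bonds that change, and you see no energy and no length from the calculation. Here is the step: `N12[C@]3(C[C@]3(S(=O)(=O)[C@@H]1CC2=O)C)[C@]([O-:10])([NH+:3]1CCCC1)OC.c1ccc[nH:4][c:1]1=[O:6]>>[C@@H]12S(=O)([C@@]3(C)[C@@]([C@@]([OH:10])(OC)[N:3]4CCCC4)(N2C(C1)=O)C3)=O.[OH:6][c:1]1cccc[n:4]1`.

What can you read off? In the substrate, O10 carries a negative charge and N3 a positive one, and both stand on the same carbon. N3 bears H3. In the pyridone, N4 bears H4, and O6 is doubly bonded to C1. On the right side, O10-H4 and H3-O6 form, while N3-H3 and N4-H4 break.

As drawn, the step is a proton relay by way of 2-pyridone that turns a zwitterionic tetrahedral adduct into the neutral form.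

What did the forecaster make of this? The forecaster reasoned that the charge-separated adduct should be very high in energy. It reasoned that neutralising both charges should release a lot of energy even after paying for the less favourable tautomer of the shuttle. The forecaster concluded that the step should be strongly downhill and that an early transition state should give a small barrier. It expected zero-point loss in the transferring modes to offset part of the electronic barrier.

And the two protons? The forecaster argued that the sulfone should make the ammonium more acidic, so the proton on N3 should be ready to leave. The forecaster judged the naked alkoxide to be the strongest driving force, so H4 should be the more advanced proton. That should leave the ring with pyridonate character and make O6 basic enough to pull H3. The forecaster pictured H3 as nearly shared at the saddle point, with a somewhat stretched bond to N3 and a slightly longer contact to O6.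

Now for the calculation. Behind energies and structures stands OrbMol v2 (a neural network potential). For what follows, barriers start from the path's first minimum, in gas-phase free energy (298 K, 1 atm, Grimme's treatment of low modes), save where noted; at the reactant end the molecules lie together as one complex.

What does the step yield in energy? The calculation reports a reaction energy of -1.7 kcal/mol between the path's two minima, with the products together as one complex. At this level, and between these minima, the step is less downhill than the forecaster expected. And how high is the saddle point? You get a barrier that comes to 1.2 kcal/mol. The blind guess of 3.0 kcal/mol for the barrier proved 1.8 kcal/mol too high. The path began from one starting conformer.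

Now look at the geometry, and note that bond orders are of Wiberg's kind, by GFN2-xTB. Begin with H4. The reactant has N4-H4 at 1.05 Å at the path's start. The saddle point has N4-H4 of length 1.34 Å in the transition structure and an O10-H4 distance of 1.15 Å at the saddle point. The product has O10-H4 measuring 0.99 Å at the end of the path. Those two bonds carry an O10-H4 bond order of 0.50 in the transition structure and an N4-H4 bond order of 0.37. In the pyridone you find an O6-C1 bond order of 1.39.

Now turn to H3. The product has H3-O6 at 1.00 Å in the path's last minimum, and the reactant has N3-H3 measuring 1.04 Å at the path's start. The saddle point carries an H3-O6 bond order of 0.19 at the saddle and an N3-H3 bond order of 0.70. How far is H3 from O6 there? The optimised structure has an H3-O6 distance of 1.50 Å at the transition state. The guess of 1.35 Å for H3-O6 turned out 0.15 Å too short. And how far is H3 from N3? The same structure has N3-H3 at 1.10 Å at the saddle point. The forecast of 1.19 Å for N3-H3 ended up 0.09 Å too long. The potential mimics ωB97M-V in def2-TZVPD. A shift fitted to DFT on like steps lowered the energy of the saddle point by three tenths of a kcal/mol.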